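For the step `CC(=O)OC[CH:9](COC(C)=O)[S:8][S@@:5](C)=[O:4]>>CC(=O)OC[C:9](COC(C)=O)=[S:8].C[S:5][OH:4]`, how high is the barrier and what does the transition state look like?

The forecaster pictured O4 on S5 reaching back over the sulfur-sulfur bond to H9 on C9. The step drawn here, read from left to right, is a syn elimination of a thiosulfinate over five centres, giving a thiocarbonyl compound and a sulfenic acid.

The answer begins with the drawn bonds. C9 carries H9, S8 and two acetoxymethyl arms, and S8 is bonded to S5, which also bears a methyl group and O4. From left to right, H9-O4 forms, H9-C9 and S8-S5 break, C9-S8 gains double-bond character and S5-O4 drops to a single bond. The products are the thiocarbonyl compound `CC(=O)OCC(=S)COC(C)=O` and the sulfenic acid `CSO`.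

The forecaster reasoned that a sulfur-sulfur bond would be weaker and longer than the carbon-sulfur bond of a plain sulfoxide. It concluded that the departure should therefore be easier than in that case. The forecaster thought the two acetoxymethyl arms would make H9 a bit more acidic. It expected them to stabilize the developing carbon-sulfur double bond by substitution. The forecaster judged that the sulfenic acid would be a reasonable leaving fragment. Entropy would favour the fragmentation and trim the free-energy barrier, while the organized cyclic transition state should cost some entropy of its own. The forecaster inferred a single figure for the barrier from these points.

For the transition state the forecaster expected H9-C9 to be well stretched, and it expected S8-S5 to be elongated from its reactant length. The forecaster reasoned that breaking and making would proceed in step with S8-S5 only partly severed, and it concluded that the transition state should sit near the middle of the path.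

The answer now turns to the calculation, where the level is ωB97M-V/def2-TZVP//B3LYP-D3(BJ)/def2-SVP in the gas phase, the energies are given in free energy (harmonic, 1 atm) and a barrier is counted from the reactant at its lowest located minimum, unless something else is named. Overall the calculation has a reaction energy that comes to 3.7 kcal/mol in free energy (harmonic, 1 atm) between the separate, relaxed molecules of the two sides at ωB97M-V/def2-TZVP//B3LYP-D3(BJ)/def2-SVP in the gas phase. In the calculation the climb to the transition state comes out as a 20.2 kcal/mol barrier in free energy (harmonic, 1 atm) above the reactant at its lowest located minimum at ωB97M-V/def2-TZVP//B3LYP-D3(BJ)/def2-SVP in the gas phase. The blind forecast of 28.0 kcal/mol for the barrier in free energy (harmonic, 1 atm) above the reactant at its lowest located minimum at ωB97M-V/def2-TZVP//B3LYP-D3(BJ)/def2-SVP in the gas phase turned out 7.8 kcal/mol too high.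

For the bonds, the charges are IAO charges and the bond orders are of Wiberg's kind, in the IAO basis, at B3LYP-D3(BJ)/def2-SVP. The optimised structures have H9-C9 at 1.11 Å at the reactant end of the path and H9-C9 at 1.39 Å at the transition state. The forecast of 1.35 Å for H9-C9 turned out 0.04 Å too short, which counts as a hit. The sulfur-sulfur link shows S8-S5 at 2.24 Å at the reactant end of the path and S8-S5 at 2.55 Å at the transition state. The forecast of 2.60 Å for S8-S5 turned out 0.05 Å too long, which counts as a hit. On the receiving side of the hydrogen stands H9-O4 at 1.21 Å, with H9-O4 at 0.98 Å at the product end of the path.

In bond order the calculation shows an H9-O4 bond order of 0.47 at the transition state, an H9-C9 bond order of 0.41 and an S8-S5 bond order of 0.45. Beside them stand a C9-S8 bond order of 1.31 and an S5-O4 bond order of 1.09. The bond order of H9-C9 at the transition state, 0.41, and that of S8-S5, 0.45, are about the same. On the sulfinyl sulfur the charges run as S5 with a charge of 0.97 e at the reactant end of the path and S5 with a charge of 0.71 e at the transition state. On its oxygen stand O4 with a charge of -0.79 e at the reactant end of the path and O4 with a charge of -0.64 e at the transition state.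

How far has each bond come? H9-O4 has covered 57% of the way to its product bond order, and H9-C9 has covered 55% of the way to its product bond order. H9-O4 and H9-C9 are about equally far along at the transition state. S8-S5 has covered 45% of the way to its product bond order at the transition state. The three forming and breaking bonds have made 52% of their change in bond order on average, with a synchronicity of 0.93 at the transition state. The blind forecast that the transition state would be central holds: the transition state is central.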